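The case is drawn as `COC(=O)C[C:2](=[O:9])[SiH3:6]>>COC(=O)C[C:2][O:9][SiH3:6]`, and the groups on and next to the reacting atoms can be read directly from that line. In the reactant, `COC(=O)C[C:2](=[O:9])[SiH3:6]`, C2 is a carbonyl carbon with three neighbours: O9, held by a double bond; Si6, a silicon atom carrying three hydrogens; and a methylene carbon. That methylene carbon carries a methyl ester group, so the ester carbonyl carbon stands two bonds away from C2, with the methylene group between them. In the reactant O9 has C2 as its one neighbour, and Si6 has C2 as its one neighbour apart from its hydrogens. In the product, `COC(=O)C[C:2][O:9][SiH3:6]`, the silyl group stands on O9, which now has two neighbours, C2 and Si6. C2 has two neighbours as drawn, O9 and the methylene carbon. It carries no hydrogen and no third group, so the product is drawn as a carbene. Both structures are neutral, with no formal charge on any atom.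

The step drawn here, read from left to right, is a 1,2-shift of silicon from carbon to oxygen in an acylsilane.

Setting the two structures side by side gives the account of the step. One bond forms and one breaks, and both involve Si6. Si6-O9 forms. Si6-C2 breaks. C2-O9 drops to a single bond. All three of these changes lie among the same three atoms, C2, O9 and Si6. The remaining connections are the same on both sides: the methylene carbon stays on C2, the ester group stays on the methylene carbon, and the three hydrogens stay on Si6. The drawings fix which atoms are bonded at each end of the step, and that is all they fix. They carry no energy and no distance. The path in question runs from the reactant through a saddle point to the product. Two things remain to be asked of it: how high that saddle point stands, and how far Si6-O9 and Si6-C2 have come when the path reaches it.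

Energies are electronic, at B3LYP-D3(BJ)/def2-SVP in the gas phase, counted from the minimum at the reactant end of the path; how far a bond has come means the share made of its change in Wiberg bond order between the path's two ends. 37.1 kcal/mol is the barrier, +33.6 kcal/mol the reaction energy. At the saddle point Si6-O9 measures 1.84 Å (bond order 0.44) and Si6-C2 measures 2.06 Å (bond order 0.48). At the saddle point the two forming and breaking bonds have come 56% of their way on the mean; its class, 50 steps computed alike, has a median of 56%, with eight of ten from 50% to 62%: this step lies inside that span. Of these steps the half with a reaction energy of +32.5 kcal/mol or under has its saddle points at a median of 51%, the other half at 58%: in this class the bonds have come less far at the saddle points of the less uphill steps; this step is of the more uphill half. Beside two other classes computed alike, from the most downhill on, each with its median reaction energy and the median of how far the bonds have come at its saddle points: a Curtius rearrangement, 222 steps: -47.6 kcal/mol, 34%; a transfer of two hydrogens from an amine borane to an imine, 54 steps: -19.8 kcal/mol, 38%; this step's class, 50 steps: +32.5 kcal/mol, 56%. On a next step of this step's class allow for 6 points to either side of the class's median: eight of ten or more of its steps lie within that; less far the less uphill that next step is. On the same geometries the more reliable ωB97M-V/def2-TZVP gives this step a barrier of 30.0 kcal/mol and a reaction energy of +26.8 kcal/mol. At ωB97M-V/def2-TZVP the median reaction energy for this step's class would be about +26 kcal/mol in place of +32.5 kcal/mol. At ωB97M-V/def2-TZVP the median reaction energy for the Curtius rearrangement would be about -56 kcal/mol in place of -47.6 kcal/mol.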